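`C[C:5](C)=[S+:6][O-:8].C[C:3]#[C:4]C(F)F`

The bonds to be made are C5-C3 and O8-C4, in the reaction `C[C:5](C)=[S+:6][O-:8].C[C:3]#[C:4]C(F)F>>C[C:5]1(C)[S:6][O:8][C:4](C(F)F)=[C:3]1C`.

The step drawn here, read from left to right, is a 1,3-dipolar cycloaddition of a sulfine (a thiocarbonyl oxide) to an alkyne.

What are the two molecules? The sulfine `C[C:5](C)=[S+:6][O-:8]` is a chain of three heavy atoms, C5, S6 and O8, with two methyl groups on C5. C5 is double-bonded to S6, and O8 is singly bonded to S6. S6 bears the formal positive charge and O8 the formal negative charge. The alkyne `C[C:3]#[C:4]C(F)F` has its triple bond between C3 and C4. C3 bears a methyl group, and C4 bears a difluoromethyl group, a carbon with one hydrogen and two fluorines.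

Which atom meets which? The carbon end of the sulfine, C5, joins C3 of the alkyne, and its oxygen end, O8, joins C4. C5-S6 drops to a single bond, and C3-C4 drops to a double bond.

What is new in the product? `C[C:3]1=[C:4](C(F)F)[O:8][S:6][C:5]1(C)C` holds a five-membered ring of C5, S6, O8, C4 and C3. In this ring C5 is a saturated carbon with its two methyl groups, and C4 carries the difluoromethyl group on the ring double bond. S6 and O8 carry no formal charge.

Electronic energies in the gas phase, barriers from the complex of the two partners; both levels on geometries from B3LYP-D3(BJ)/def2-SVP.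

23.8 kcal/mol at B3LYP-D3(BJ)/def2-SVP, 28.9 kcal/mol at B3LYP-D3(BJ)/def2-TZVP: this step's barrier moves by +5.1 kcal/mol between the two.

The class's own record, 50 steps computed alike: a median move of +4.8 kcal/mol, eight of ten from +3.8 kcal/mol to +5.7 kcal/mol: this step lies inside that span.

What carries over to a next step computed alike is the barrier at B3LYP-D3(BJ)/def2-SVP plus the class's median, with an allowance of 1.0 kcal/mol, as an estimate of the barrier at B3LYP-D3(BJ)/def2-TZVP: eight of ten or more of the counted steps lay inside.

With nothing added this step's barriers at B3LYP-D3(BJ)/def2-SVP and at B3LYP-D3(BJ)/def2-TZVP lie 5.1 kcal/mol apart; the class's median added gives a sum of 28.6 kcal/mol, 0.3 kcal/mol away: within the allowance.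

This step is one of the 50 steps counted.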